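`C[C:5]1=[CH:7][CH:1]=[CH:8]C1.N#C[C:2]#[CH:9]`

The bonds of this step change in a ring of six reacting atoms at the saddle point, C5, C7, C1, C8, C2 and C9, in the reaction `C[C:5]1=[CH:7][CH:1]=[CH:8]C1.N#C[C:2]#[CH:9]>>C[C@:5]12C[C@H:8]([CH:1]=[CH:7]1)[C:2](C#N)=[CH:9]2`. The step drawn here, read from left to right, is a Diels-Alder reaction with an alkyne as the dienophile. The diene is a methylcyclopentadiene. Its five-membered carbocycle holds the double bonds C5-C7 and C1-C8, joined through the single bond C7-C1, and an unlabelled methylene carbon closes the ring between C8 and C5. The methyl group stands on C5, one terminus of the diene, while C7, C1 and C8 each carry one hydrogen. The alkyne is cyanoacetylene, a chain of three carbons ending in nitrogen: C9 carries one hydrogen, and C2, triple-bonded to C9, carries the cyano group. Two bonds form, and each joins a terminus of the diene to an alkyne carbon. C5-C9 is a new bond between the methyl-bearing carbon and the hydrogen-bearing alkyne carbon. C8-C2 is a new bond between the hydrogen-bearing diene terminus and the cyano-bearing alkyne carbon. Four further bonds change order: C5-C7 drops to a single bond, C1-C8 drops to a single bond, C7-C1 rises to a double bond, and C9-C2 drops from a triple to a double bond. The product is a bicycle of seven ring carbons, in which the methylene carbon forms a single-carbon bridge between the two bridgeheads C5 and C8. C5 now bears the methyl group and three ring carbons, and C8 bears its hydrogen and three ring carbons. The new double bond C7-C1 carries a hydrogen at each end, and the double bond C9-C2 carries hydrogen on C9 and the cyano group on C2. Both barriers count from the separated molecules, at B3LYP-D3(BJ)/def2-SVP, with geometries and harmonic frequencies of that level, as ideal gases at 298.15 K and 1 atm each; in this class two molecules meet at the saddle point. Added here are the changes in zero-point energy and thermal enthalpy and the entropy term, which is minus the temperature times the change in entropy. 10.2 kcal/mol in electronic energy, 22.7 kcal/mol in free energy: a correction of +12.5 kcal/mol. Two molecules become one unit at the saddle point, so free motion turns into vibration: the entropy term alone comes to +12.0 kcal/mol. In the 78 reactions counted for this class the median correction is +12.2 kcal/mol, four in five from +11.3 kcal/mol to +12.6 kcal/mol; here it lies inside that range. For a further reaction of the class: its electronic barrier plus 12.2 kcal/mol, margin 0.9 kcal/mol: enough in at least four of five counted reactions. For this reaction the sum is 22.4 kcal/mol, the computed barrier 22.7 kcal/mol: a gap of 0.3 kcal/mol, inside the margin.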